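What sits on the reacting atoms? In `Cl[C:6]1=[CH:3][CH:4]=[CH:5]C1` the diene runs from C6 through C3 and C4 to C5 inside a five-membered ring. C6 bears the chlorine, and a ring methylene joins C6 to C5. In `C=C[CH:2]=[O:1]` the carbonyl carbon C2 carries a vinyl group and is doubly bonded to O1.

Which bonds must change to reach `C=C[C@@H:2]1[C@H:5]2C[C@:6](Cl)([CH:3]=[CH:4]2)[O:1]1`? C5-C2 forms and C6-O1 forms. C4-C3 rises to a double bond. C5-C4 drops to a single bond, C3-C6 drops to a single bond, and C2-O1 drops to a single bond. The reacting atoms make a ring of six atoms at the transition state, and its shape is endo. In the product, chlorine and the new ether oxygen stand on the same carbon, C6.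

How high would one put the climb from the structures alone? The forecaster reasoned that a carbonyl group is a harder two-atom partner than an alkene. It reasoned that the carbon-oxygen pi bond is strong and polarized, so that its orbital match with a plain hydrocarbon diene should be poor. The conjugation between the vinyl group and the carbonyl was expected to be given up along the way. The forecaster thought that the pairing of chlorine and oxygen on one carbon should help the product more than the saddle point.

And the energy of the whole step? The forecaster judged the exchange of two pi bonds for two sigma bonds to be favourable, but expected less from it than in an all-carbon case. It reasoned that the bicyclic frame would cost something, that the lost conjugation would stay lost, and that the chlorine and oxygen on one carbon would give a part back.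

One convention comes before any energy: the level is ωB97M-V/def2-TZVP//B3LYP-D3(BJ)/def2-SVP in the gas phase and the energies are given in electronic energy, unless something else is named; a barrier is counted from the separated molecules.

What does the saddle point cost? The calculation finds a 21.2 kcal/mol barrier in electronic energy above the separated molecules at ωB97M-V/def2-TZVP//B3LYP-D3(BJ)/def2-SVP in the gas phase. The blind forecast of 24.0 kcal/mol for the barrier in electronic energy above the separated molecules at ωB97M-V/def2-TZVP//B3LYP-D3(BJ)/def2-SVP in the gas phase came out 2.8 kcal/mol too high.

Where does the product lie? The two sides are separated by a -10.4 kcal/mol reaction energy in electronic energy between the separate, relaxed molecules of the two sides at ωB97M-V/def2-TZVP//B3LYP-D3(BJ)/def2-SVP in the gas phase. On this energy, the blind forecast of -13.0 kcal/mol for the reaction energy in electronic energy between the separate, relaxed molecules of the two sides at ωB97M-V/def2-TZVP//B3LYP-D3(BJ)/def2-SVP in the gas phase came out 2.6 kcal/mol too low.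

What do other levels make of the same geometries? Side by side, keeping the structures of the saddle point and of the minima on both sides as B3LYP-D3(BJ)/def2-SVP gave them, the barrier in electronic energy above the separated molecules in the gas phase is 18.6 kcal/mol at B3LYP-D3(BJ)/def2-SVP, 19.1 kcal/mol at M06-2X/6-31G(d), 15.1 kcal/mol at PBE0-D3(BJ)/def2-SVP, 24.3 kcal/mol at ωB97X-D/def2-TZVP and 21.2 kcal/mol at ωB97M-V/def2-TZVP.

How does each stand against the geometry's own level? For the first of them, going from B3LYP-D3(BJ)/def2-SVP to M06-2X/6-31G(d)//B3LYP-D3(BJ)/def2-SVP, in electronic energy in the gas phase, moves the barrier, counted from the separated molecules, by 0.5 kcal/mol, which counts as about the same. Next, going from B3LYP-D3(BJ)/def2-SVP to PBE0-D3(BJ)/def2-SVP//B3LYP-D3(BJ)/def2-SVP, in electronic energy in the gas phase, lowers the barrier, counted from the separated molecules, by 3.5 kcal/mol. Then, going from B3LYP-D3(BJ)/def2-SVP to ωB97X-D/def2-TZVP//B3LYP-D3(BJ)/def2-SVP, in electronic energy in the gas phase, raises the barrier, counted from the separated molecules, by 5.6 kcal/mol.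

What does a surrounding medium do? For toluene, going from the gas phase to a conductor-like polarizable continuum model of toluene at B3LYP-D3(BJ)/def2-SVP, in electronic energy, moves the barrier, counted from the separated molecules, by 0.5 kcal/mol, which counts as about the same, while going from the gas phase to the SMD (solvation model based on density) continuum model of toluene at B3LYP-D3(BJ)/def2-SVP, in electronic energy, raises the barrier, counted from the separated molecules, by 1.3 kcal/mol. For acetonitrile, going from the gas phase to a conductor-like polarizable continuum model of acetonitrile at B3LYP-D3(BJ)/def2-SVP, in electronic energy, moves the barrier, counted from the separated molecules, by 0.8 kcal/mol, which counts as about the same, and going from the gas phase to the SMD (solvation model based on density) continuum model of acetonitrile at B3LYP-D3(BJ)/def2-SVP, in electronic energy, raises the barrier, counted from the separated molecules, by 1.1 kcal/mol.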